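`O=[C:6]1[O:2][CH2:8][CH:7]=[CH:4][C@H:1]1C(F)F>>O=[C:6]=[O:2].FC(F)/[CH:1]=[CH:4]\[CH:7]=[CH2:8]`

`N#CC[C@H:1]1[CH:4]=[CH:7][CH2:8][O:2][C:6]1=O>>N#CC/[CH:1]=[CH:4]\[CH:7]=[CH2:8].O=[C:6]=[O:2]`

Each of the two reactions drawn here, read from left to right, is a retro-hetero-Diels-Alder loss of carbon dioxide from a 3,6-dihydro-2-pyranone to a diene.

The single change between the two structures is the group on C1: a difluoromethyl group in the difluoromethyl member, a cyanomethyl group in the cyanomethyl member. The first group is one carbon bearing two fluorines; the second is a methylene carrying a cyano group. The rest of the two reactants is drawn alike. Each reactant is a six-membered ring of five carbons and one oxygen. The ring holds an ester group, with the carbonyl carbon C6 joined to the ring oxygen O2. From O2 the ring runs to the methylene carbon C8, then to C7, across the C7-C4 double bond to C1, and back to C6. In both members C1-C6 and C8-O2 break. C1-C4, C7-C8 and O2-C6 each rise to a double bond, and C4-C7 drops to a single bond. The changed group therefore sits directly on C1, an atom that gives up a bond. Its own bonds are drawn alike on both sides. C6 leaves with O2 and the carbonyl oxygen as carbon dioxide. The other product is an open-chain diene running C1, C4, C7, C8, with a methylene end at C8 and the changed group on C1.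

One set of geometries, from B3LYP-D3(BJ)/def2-SVP, serves both kinds of energy, and the harmonic frequencies come from there too; no lower barrier is named where the two lie within 1.0 kcal/mol; the two barriers have one kind of zero: the reactant at its lowest located minimum; the numbers compared are barriers at B3LYP-D3(BJ)/def2-SVP in the gas phase; for the free energies every molecule counts as an ideal gas at 1 atm and 298.15 K.

The difluoromethyl member comes to a barrier of 47.8 kcal/mol in electronic energy, the cyanomethyl member to one of 46.8 kcal/mol, a gap of 1.0 kcal/mol: too close to call.

In free energy, the difluoromethyl member has a barrier of 45.6 kcal/mol and the cyanomethyl member one of 43.4 kcal/mol: the two lie 2.2 kcal/mol apart, and the cyanomethyl member has the lower barrier.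

The change from electronic energy to free energy moves the difluoromethyl member's barrier by -2.2 kcal/mol and the cyanomethyl member's by -3.4 kcal/mol; taken as the cyanomethyl member's barrier less the difluoromethyl member's, the gap is -1.0 kcal/mol in electronic energy and -2.2 kcal/mol in free energy, a move of 1.2 kcal/mol.

Taking the counted pairs of the class together, 387 pairs of 306 reactions, by size, the median move is 2.1 kcal/mol for a barrier and 0.5 kcal/mol for a gap, and eight gaps of ten move by 1.1 kcal/mol or less; where the gap is called in electronic energy, in 267 pairs, the order holds in free energy in 242, turns in 1 and is too close to call in 24; this pair is among those counted.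

Should a further pair of this class come up, the gap in free energy is estimated as the gap in electronic energy, plus or minus 1.1 kcal/mol in eight cases of ten; a single barrier is another matter: its median move, 2.1 kcal/mol, is at least twice the gap's, 0.5 kcal/mol; how true the harmonic treatment is lies outside these numbers.

For this pair the gap's move is 1.2 kcal/mol: beyond the 1.1 kcal/mol of eight in ten; and an order that cannot be called in electronic energy is called in free energy: the lower barrier is the cyanomethyl member's.

How often such an estimate holds was counted on some computed cases of the class; for further cases it may hold less often.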